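`O=[C:2]=[CH:7]F.C1C[CH:9]=[CH:1]O1>>O=[C:2]1[C@@H:7](F)[C@H:1]2OCC[C@@H:9]12`

`O=[C:2]=[CH2:7].C1C[CH:9]=[CH:1]O1>>O=[C:2]1[CH2:7][C@H:1]2OCC[C@@H:9]12`

The pair shown is made of two reactions of a single class: each time, from left to right as drawn, a [2+2] cycloaddition of a ketene with an alkene to a cyclobutanone.

The one change between the two reactions is a single group on C7: the fluoro member carries fluorine there, and the hydrogen member carries a second hydrogen. On the left-hand side of each reaction stand two separate molecules. One is the ketene, with C2 holding the oxygen and double-bonded to C7. The other is a five-membered ring with one oxygen and one double bond. That double bond joins C9 to C1, and C1 is the carbon attached to the ring oxygen. The right-hand side is a single bicyclic molecule, a cyclobutanone fused to a five-membered ring. Two bonds are new, C7-C1 and C2-C9. C7-C2 drops to a single bond, and C9-C1 drops to a single bond. The changed group sits directly on an atom whose bonds change, on both sides: on the left at one end of C7-C2, on the right at the carbon that holds the new bond C7-C1.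

Two reaction energies within 1.0 kcal/mol of each other are too close to call; otherwise the more negative one is named as the lower; neither the kind of energy nor the level changes: each number is an electronic reaction energy at B3LYP-D3(BJ)/def2-SVP; a reaction energy is, for both members, the difference between the separate, relaxed molecules of the two sides, left-hand side subtracted from right-hand side; the structures of reactants and products were optimised once, in the gas phase, and both media use them.

In the gas phase, -39.5 kcal/mol is computed as the reaction energy of the fluoro member, -26.0 kcal/mol as that of the hydrogen member: the fluoro member is lower in reaction energy by 13.5 kcal/mol.

For the reaction energy in a conductor-like polarizable continuum model of acetonitrile the calculation returns -41.5 kcal/mol for the fluoro member and -27.1 kcal/mol for the hydrogen member; the difference comes to 14.4 kcal/mol, and the lower value belongs to the fluoro member.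

Subtracting the fluoro member's reaction energy from the hydrogen member's gives the energy of a formal exchange: the hydrogen member's reaction forwards, the fluoro member's backwards.

As the medium changes, the fluoro member's reaction energy shifts by -2.0 kcal/mol, the hydrogen member's by -1.1 kcal/mol; the difference between the two changes by 0.9 kcal/mol, from +13.5 kcal/mol to +14.4 kcal/mol.

The count for this class covers 40 pairs built from 53 reactions: the median sizes are 1.5 kcal/mol for the shift of a reaction energy and 0.5 kcal/mol for the change of a difference; in eight pairs out of ten the change stays at 0.8 kcal/mol or less; 36 pairs can be ranked in the gas phase, and in the conductor-like model of acetonitrile the ranking is unchanged in 36, reversed in none and lost, as too close, in none; this pair was itself counted for the class.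

Given a further pair from this class, carry the difference in the gas phase over unchanged; eight times out of ten the difference in the conductor-like model of acetonitrile lies within 0.8 kcal/mol of that; the lower member stays the lower in 36 of 36 pairs that can be ranked; for a single reaction energy the median shift is 1.5 kcal/mol: at least twice a difference's 0.5 kcal/mol; agreement between the two settings is counted; the accuracy of the continuum model is a separate matter.

This pair: a change of 0.9 kcal/mol in the difference, outside the 0.8 kcal/mol that covers eight pairs in ten; the ranking is the same both times: the fluoro member lies lower in the gas phase and in the conductor-like model of acetonitrile.

How often such an estimate holds was counted on some computed cases of the class; for further cases it may hold less often.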